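The alcohol `CCC[CH2:6][OH:8]` presents C6 with a propyl chain and two hydrogens, one of them H6, and its oxygen O8 carries H8. The ketone `C[C:2](=[O:1])c1ccoc1` presents the carbonyl carbon C2 with a methyl group and a furan ring attached through a ring carbon, and O1 is the carbonyl oxygen. With the reacting atoms labelled, the step reads `CCC[CH2:6][OH:8].C[C:2](c1ccoc1)=[O:1]>>CCC[CH:6]=[O:8].C[C@H:2](c1ccoc1)[OH:1]`. The step drawn here, read from left to right, is an uncatalysed transfer of two hydrogens from an alcohol to a carbonyl group.

As drawn, H6-C6 and O8-H8 break, while H6-C2 and H8-O1 form. C6-O8 rises to a double bond and C2-O1 drops to a single bond, leaving the aldehyde `CCCC=O` and the secondary alcohol `C[C@@H](O)c1ccoc1`. The saddle point and the minima on both sides were optimised at B3LYP-D3(BJ)/def2-SVP in the gas phase, and each other level discussed here is a single point on those structures. Two questions remain open for this one case. How high does the saddle point lie above the separated alcohol and ketone, and how far does that number differ from level to level?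

For the numbers that now come, unless the sentence names something else, read every energy as electronic energy at B3LYP-D3(BJ)/def2-SVP in the gas phase and every barrier as measured from the separated molecules. The reference point for this discussion is a barrier of 23.3 kcal/mol at B3LYP-D3(BJ)/def2-SVP in the gas phase, in electronic energy, above the separated molecules. Within the same dispersion-corrected family, a single point with a Pople basis set yields a barrier of 26.4 kcal/mol at B3LYP-D3(BJ)/6-31G(d)//B3LYP-D3(BJ)/def2-SVP in the gas phase, in electronic energy, above the separated molecules. The remaining member of that family yields a barrier of 27.6 kcal/mol at B3LYP-D3(BJ)/def2-TZVP//B3LYP-D3(BJ)/def2-SVP in the gas phase, in electronic energy, above the separated molecules. Moving to the next family, one single point comes with a barrier of 29.6 kcal/mol at M06-2X/6-31G(d)//B3LYP-D3(BJ)/def2-SVP in the gas phase, in electronic energy, above the separated molecules. Its companion single point stands at a barrier of 30.2 kcal/mol at M06-2X/6-311+G(d,p)//B3LYP-D3(BJ)/def2-SVP in the gas phase, in electronic energy, above the separated molecules. The list closes with a barrier of 26.4 kcal/mol at ωB97X-D/def2-SVP//B3LYP-D3(BJ)/def2-SVP in the gas phase, in electronic energy, above the separated molecules.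

The two ends of the path can be examined in the same way. The reference value for the drawn step is a 6.1 kcal/mol reaction energy at B3LYP-D3(BJ)/def2-SVP in the gas phase, in electronic energy, between the separate, relaxed molecules of the two sides. Beside it stand a 6.7 kcal/mol reaction energy at B3LYP-D3(BJ)/6-31G(d)//B3LYP-D3(BJ)/def2-SVP in the gas phase, in electronic energy, between the separate, relaxed molecules of the two sides and a 6.5 kcal/mol reaction energy at B3LYP-D3(BJ)/def2-TZVP//B3LYP-D3(BJ)/def2-SVP in the gas phase, in electronic energy, between the separate, relaxed molecules of the two sides. The next family contributes a 5.7 kcal/mol reaction energy at M06-2X/6-31G(d)//B3LYP-D3(BJ)/def2-SVP in the gas phase, in electronic energy, between the separate, relaxed molecules of the two sides and a 5.2 kcal/mol reaction energy at M06-2X/6-311+G(d,p)//B3LYP-D3(BJ)/def2-SVP in the gas phase, in electronic energy, between the separate, relaxed molecules of the two sides. The remaining entry is a 5.6 kcal/mol reaction energy at ωB97X-D/def2-SVP//B3LYP-D3(BJ)/def2-SVP in the gas phase, in electronic energy, between the separate, relaxed molecules of the two sides.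

What separates each barrier from the reference can now be stated, in the same sequence of levels. For the Pople single point of the reference family, set against B3LYP-D3(BJ)/def2-SVP, B3LYP-D3(BJ)/6-31G(d)//B3LYP-D3(BJ)/def2-SVP raises the barrier, counted from the separated molecules, by 3.1 kcal/mol; both barriers are in electronic energy in the gas phase. With the remaining basis set of that family, set against B3LYP-D3(BJ)/def2-SVP, B3LYP-D3(BJ)/def2-TZVP//B3LYP-D3(BJ)/def2-SVP raises the barrier, counted from the separated molecules, by 4.3 kcal/mol; both barriers are in electronic energy in the gas phase. Turning to the next family, set against B3LYP-D3(BJ)/def2-SVP, M06-2X/6-31G(d)//B3LYP-D3(BJ)/def2-SVP raises the barrier, counted from the separated molecules, by 6.3 kcal/mol; both barriers are in electronic energy in the gas phase. For its companion single point, set against B3LYP-D3(BJ)/def2-SVP, M06-2X/6-311+G(d,p)//B3LYP-D3(BJ)/def2-SVP raises the barrier, counted from the separated molecules, by 6.9 kcal/mol; both barriers are in electronic energy in the gas phase. Finally, set against B3LYP-D3(BJ)/def2-SVP, ωB97X-D/def2-SVP//B3LYP-D3(BJ)/def2-SVP raises the barrier, counted from the separated molecules, by 3.1 kcal/mol; both barriers are in electronic energy in the gas phase.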